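How far along its path does the saddle point lie in `CC(C)(c1cc(F)cc(F)c1)[CH:6]=[O+:3][BH3-:5]>>CC(C)(c1cc(F)cc(F)c1)[CH2:6][O:3][BH2:5]`, and how does that compare with other steps of the same kind?

Start with the bonds that have to change. H5-C6 forms and B5-H5 breaks: one bond is made, one bond is broken, and H5 is the atom common to both. C6-O3 drops to a single bond in the same step. As drawn, from left to right, this step is a hydride shift from boron to carbon in the Lewis adduct of a borane and a carbonyl compound.

Now read the left-hand structure atom by atom. The adduct holds a chain of four reacting atoms: H5 on B5, B5 on O3, O3 on C6. B5 carries three hydrogens in all, H5 and two others, and bears a formal negative charge. O3 bears a formal positive charge and is drawn with a double bond to C6 and a single bond to B5. C6 carries one hydrogen of its own, and its remaining neighbour is a quaternary carbon.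

That quaternary carbon holds two methyl groups and a phenyl ring, and the ring has two fluorine atoms, each meta to the point of attachment. These groups all lie beyond the carbon next to C6, and the reacting atoms themselves carry hydrogens and each other.

Now the right-hand structure. C6 carries two hydrogens, its own and the former H5, along with the same quaternary carbon, and a single bond joins it to O3. O3 is joined to B5 by a single bond, and the left-hand structure draws that link as single too. B5 carries the two hydrogens that remain to it. The product is drawn neutral, with boron bonded to three atoms and oxygen to two.

The carbon skeleton is the same on both sides, and the phenyl ring, the fluorine atoms and the methyl groups stand in the same places. The change is confined to H5 and the atoms B5, O3 and C6. Where, on the way from B5 to C6, does H5 stand at the saddle point?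

Energies are electronic, at B3LYP-D3(BJ)/def2-SVP in the gas phase, counted from the minimum at the reactant end of the path; how far a bond has come means the share made of its change in Wiberg bond order between the path's two ends. The barrier comes to 14.9 kcal/mol, the reaction energy to -40.5 kcal/mol. The saddle point has H5-C6 at 2.12 Å (bond order 0.05) and B5-H5 at 1.24 Å (bond order 0.89). On the mean the two forming and breaking bonds have come 5% of their way at the saddle point; the 85 steps of its class computed alike show a median of 10%, eight of ten between 4% and 14%: this step lies at the lower edge of that span, within a point of its end. Halved at the median of their reaction energies, -37.5 kcal/mol, these steps show a median of 12% at the saddle points of the more downhill half and of 10% in the other half: 2 points apart, the more downhill half the further along, but step by step the tie is weak (a correlation of -0.16 between reaction energy and progress; short of -0.50): in this class the two halves do not part clearly; this step is of the more downhill half. Three classes computed alike, in the order of their median reaction energies, each with that median and with the median of how far the bonds have come at its saddle points: this step's class, 85 steps: -37.5 kcal/mol, 10%; a hetero-Diels-Alder reaction of a diene with a heterodienophile, 616 steps: -15.4 kcal/mol, 43%; an electrocyclic ring opening of a cyclobutenone to a vinylketene, 697 steps: -1.1 kcal/mol, 59%. Within 6 points of the median of this step's class: there lie eight of ten or more of its steps, and so much a next step of the class has to allow for.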